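Here is the step as drawn, and you start by reading off the groups at the atoms that react: `[cH:9]1[cH:10][n:1][n:8][cH:5][n:3]1.COC(=O)[C:7](CO)=[CH2:4]>>COC(=O)[C@@:7]1(CO)[C@H:5]2[N:8]=[N:1][C@H:10]([CH:9]=[N:3]2)[CH2:4]1`. As drawn, from left to right, this step is a Diels-Alder reaction of an azine with an alkene or allene. What stands on the left? The azine `[cH:9]1[cH:10][n:1][n:8][cH:5][n:3]1` is a ring of six atoms, three of them nitrogen, and its partner is the alkene `[CH2:4]=[C:7](CO)C(=O)OC`. Which atoms of the ring react? You have C5 and C10, each bearing one hydrogen; C5 stands between two ring nitrogens, and C10 has one ring nitrogen beside it. And on the alkene? You have C4 and C7, the two ends of the double bond. C4 is a methylene end with two hydrogens. C7 carries two groups, an ester group and a hydroxymethyl group. What stands on the right? The product `COC(=O)[C@:7]1(CO)[CH2:4][C@H:10]2[CH:9]=[N:3][C@@H:5]1[N:8]=[N:1]2` is one molecule. Which bonds are new? Two bonds form, C10-C4 and C5-C7, and as drawn, none breaks. The C4-C7 double bond drops to a single bond. Inside the azine ring, C10-N1, N8-C5, C9-C10 and C5-N3 each drop to a single bond, while N1-N8 and C9-N3 each rise to a double bond. What skeleton do you get? C5 and C10 are bridgeheads, joined by three bridges of two atoms each: N1-N8, C9-N3 and C4-C7. The two reaction energies told here are taken between the separate, relaxed molecules of the two sides, as the product side's energy less the reactant side's; a single level serves throughout, B3LYP-D3(BJ)/def2-SVP in the gas phase, for geometries and harmonic frequencies too; throughout this class two molecules become one; each species counts as an ideal gas at 1 atm, 298.15 K. A correction of +18.3 kcal/mol leads from this step's reaction energy of -15.8 kcal/mol in electronic energy to 2.5 kcal/mol in free energy. The entropy term alone comes to +15.5 kcal/mol: the product is one molecule where two moved and turned freely, and that motion is now vibration; beside the entropy term stands +2.8 kcal/mol of zero-point energy and thermal enthalpy. Over 22,021 computed steps of every class in which two molecules become one (up to 28 non-hydrogen atoms), the median correction is +18.1 kcal/mol, four in five from +16.1 kcal/mol to +19.7 kcal/mol; without a class to go by, the estimate is the electronic reaction energy plus 18.1 kcal/mol, give or take 2.0 kcal/mol. That margin comes from the classes counted, most of them cycloadditions, and does not hold for every class: many steps that join two molecules add only about 15 kcal/mol. Set apart as this class, 586 counted steps show a median correction of +18.7 kcal/mol, with +17.4 kcal/mol to +20.2 kcal/mol for four in five; this step's own correction lies inside that range. To estimate the reaction energy in free energy of a further step of this class, add 18.7 kcal/mol to its electronic reaction energy and allow 1.5 kcal/mol, as far as that range reaches from the median; it is the correction's spread that the margin measures: how accurate the reaction energy is at this level is another matter. On this step the coarser rule gives 2.3 kcal/mol against 2.5 kcal/mol computed: 0.2 kcal/mol apart, inside the coarser rule's margin of 2.0 kcal/mol. The class's rule yields -15.8 kcal/mol plus 18.7 kcal/mol, that is 2.9 kcal/mol, and leaves 0.4 kcal/mol to the computed 2.5 kcal/mol: inside the class's margin of 1.5 kcal/mol; of the two the rule by the count of molecules lands nearer.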